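The path starts from the anion on the left of this reaction: `c1cc([C:6]2([C:2](=[O:1])[N-:9][Br:4])CC2)co1>>c1cc([C:6]2([N:9]=[C:2]=[O:1])CC2)co1.[Br-:4]`. The step drawn here, read from left to right, is a Hofmann rearrangement of an N-haloamide anion to an isocyanate and a halide ion. The anion contains a three-membered carbon ring and a five-membered furan ring. Atom C6 is a member of the small ring, carries the furan ring as a substituent and is bonded to the carbonyl carbon C2. C2 carries the carbonyl oxygen O1 and the nitrogen N9. N9 bears the negative formal charge and is bonded to Br4, so the nitrogen has two neighbours at this end, C2 and Br4. On the right of the arrow stand `[O:1]=[C:2]=[N:9][C:6]1(c2ccoc2)CC1` and `[Br-:4]`. There N9 is bonded to C6 and C2, C2 stands between N9 and O1 in an isocyanate group, and Br4 is a free bromide ion. Comparing the two sides, one bond forms and two break: C6-N9 forms, C6-C2 breaks and N9-Br4 breaks. C2-N9 rises to a double bond. C6 therefore moves with both of its rings from C2 to N9, and Br4 departs from N9 with a negative charge.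

Here the level is B3LYP-D3(BJ)/ma-def2-SVP (with p functions on hydrogen) in a conductor-like polarizable continuum model of water, energies are told in electronic energy and a barrier is measured from the minimum at the reactant end of the path, save where something else is named; the geometries were optimised in that medium too. The bond orders are of Wiberg's kind, in the IAO basis and the charges are IAO charges. Attention now goes to the stretch of the path in which C6-N9, C6-C2 and N9-Br4 change. Where does the transition state lie on it? 36% of the stretch of the path in which the bonds change lies before the transition state. The atoms to look at are C6, C2, N9 and Br4: the point at 36% of the stretch of the path in which the bonds change has an electronic energy at B3LYP-D3(BJ)/ma-def2-SVP (with p functions on hydrogen) in a conductor-like polarizable continuum model of water of 14.1 kcal/mol above the minimum at the reactant end of the path, with 2.05 Å for C6-N9 (bond order 0.27), 1.69 Å for C6-C2 (0.59), 2.56 Å for N9-Br4 (0.32).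

How high is the climb to the transition state? It comes to a 14.1 kcal/mol barrier in electronic energy above the minimum at the reactant end of the path at B3LYP-D3(BJ)/ma-def2-SVP (with p functions on hydrogen) in a conductor-like polarizable continuum model of water. Beside this stands an 18.3 kcal/mol barrier in electronic energy above the minimum at the reactant end of the path at ωB97M-V/def2-TZVP//B3LYP-D3(BJ)/ma-def2-SVP (with p functions on hydrogen) in a conductor-like polarizable continuum model of water. How far have the three bonds come at the transition state? The three forming and breaking bonds have made 42% of their change in bond order at the transition state, on average: by that measure (under 40% early, over 60% late) it is central; where it lies on the way, in per cent of the stretch, is another measure. Which of C6-N9 and N9-Br4 has come further there? At the transition state, C6-N9 is less advanced than N9-Br4. And how do N9-Br4 and C6-C2 stand to each other at that place? N9-Br4 is further along than C6-C2 at the transition state. Do C6-N9 and N9-Br4 change together or one after the other? Along the path C6-N9 lags behind N9-Br4. C6-N9, C6-C2 and N9-Br4 can each be placed on the stretch: N9-Br4 reaches half of its change at 30% of the stretch of the path in which the bonds change, C6-C2 reaches half of its change at 45% of that stretch, and C6-N9 reaches half of its change at 52% of that stretch. Along the path the bonds change in one stage.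

Then C6-N9 and C6-C2 are the bonds to watch: the point at 74% of the stretch of the path in which the bonds change has an electronic energy at B3LYP-D3(BJ)/ma-def2-SVP (with p functions on hydrogen) in a conductor-like polarizable continuum model of water of 15.0 kcal/mol below the minimum at the reactant end of the path, with 1.59 Å for C6-N9 (bond order 0.77), 2.01 Å for C6-C2 (0.12), 3.01 Å for N9-Br4 (0.01). At 74% of that stretch the path is not yet at its end: the energy there lies 27.8 kcal/mol above the minimum at the product end of the path. The step comes out with a -42.8 kcal/mol reaction energy in electronic energy between the minima at the two ends of the path at B3LYP-D3(BJ)/ma-def2-SVP (with p functions on hydrogen) in a conductor-like polarizable continuum model of water.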